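Start with the ring of atoms in which the bonds change, and take it straight from the reaction as drawn: `C[Si](C)(C)[CH:6]=[N+:4]=[N-:1].CS[CH:3]=[CH2:8]>>CS[C@@H:3]1[N:1]=[N:4][C@@H:6]([Si](C)(C)C)[CH2:8]1`. At the saddle point of this step that ring has five atoms, and you can walk round it: C6, N4, N1, C3, C8, and back to C6. Where do these atoms come from? Three of them, C6, N4 and N1, belong to the diazo compound `C[Si](C)(C)C=[N+]=[N-]`, and the other two, C3 and C8, belong to the alkene `C=CSC`. The two partners give `CS[C@H]1C[C@H]([Si](C)(C)C)N=N1`. As drawn, from left to right, this step is a 1,3-dipolar cycloaddition of a diazo compound to an alkene.

Now, what does each reacting atom carry? In the diazo compound, C6 holds one hydrogen and a trimethylsilyl group, bonded through silicon. C6 has a double bond to N4, which carries the formal positive charge, and N4 has a double bond to N1, the end atom, which carries the formal negative charge. In the alkene, C3 and C8 share the double bond. C3 holds one hydrogen and a methylthio group, with the sulfur directly on the carbon. C8 is the methylene end, with two hydrogens and no other group.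

Which bonds are new? C6-C8 forms, and N1-C3 forms. Two bonds form, then: the silicon-bearing carbon joins the methylene end, and the end nitrogen joins the sulfur-bearing carbon. And the old double bonds? C6-N4 drops to a single bond, and C8-C3 drops to a single bond. N4-N1 is drawn as a double bond on both sides of the arrow.

What do you find in the drawn product? Count its ring: three carbons and two nitrogens, with no formal charges left. C3 carries the methylthio group and C6 the trimethylsilyl group, and each of these two carbons holds one hydrogen. C8 stands between them as the ring methylene, while C3 is bonded to N1 and C6 to N4.

How far a bond has come means the share that it has made of its change in Wiberg bond order between the path's two ends; energies are electronic, at B3LYP-D3(BJ)/def2-SVP, in the gas phase, counted from the complex of the two partners. The barrier comes to 19.9 kcal/mol, the reaction energy to -21.5 kcal/mol. The saddle point in numbers: C6-C8 2.17 Å (bond order 0.41) and N1-C3 2.30 Å (bond order 0.31). 36%: so far, on the mean, the two forming bonds have come at the saddle point; over 657 steps of the class, computed alike, the median is 34%, and the middle eight tenths run from 27% to 39%: this step lies inside that span. Cut in two at their median reaction energy, -23.3 kcal/mol, these steps part so: the more downhill half has its saddle points at a median of 32%, the other half at 37%: in this class the bonds have come less far at the saddle points of the more downhill steps; this step is of the less downhill half. Beside two other classes computed alike, from the most downhill on, each with its median reaction energy and the median of how far the bonds have come at its saddle points: 118 steps of the kind a 1,3-dipolar cycloaddition of a nitrile oxide to an alkyne: -76.2 kcal/mol, 18%; this step's own class, 657 steps: -23.3 kcal/mol, 34%; 42 steps of the kind a Chugaev elimination: +2.6 kcal/mol, 45%. At the more reliable ωB97M-V/def2-TZVP the median reaction energy for this step's class would be about -31 kcal/mol in place of -23.3 kcal/mol.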